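The bonds that have to be made and broken are read from the labelled reaction, `C[C:8]#[N+:4][C-:3](c1ccncc1)[CH:2]=[CH2:6]>>C[C:8]1=[N:4][C:3](c2ccncc2)=[CH:2][CH2:6]1`. As drawn, from left to right, this step is a 1,5-electrocyclisation of a C-vinyl nitrile ylide. In the reactant, a chain of five atoms runs from C8 through N4, C3 and C2 to C6. C8 carries a methyl group and is triply bonded to N4, which bears a formal positive charge. C3 bears the formal negative charge and a pyridine ring, attached through the ring carbon opposite the ring nitrogen. C2 carries one hydrogen and is doubly bonded to C6, a methylene end with two hydrogens. One new bond, C8-C6, joins the two ends of the chain, and no bond breaks outright. C8-N4 drops to a double bond. C2-C6 drops to a single bond. C3-C2 rises to a double bond. The new ring in the product, `CC1=NC(c2ccncc2)=CC1`, has five members, one of them nitrogen, and the molecule carries no formal charges. The two barriers are taken from the reactant at its lowest located minimum; one level serves throughout, B3LYP-D3(BJ)/def2-SVP in the gas phase, for geometries and harmonic frequencies too; in this class one molecule passes through the saddle point. To the electronic barrier is added the change in zero-point energy, the energy that a molecule's vibrations keep even at absolute zero. The electronic barrier of this step, 11.8 kcal/mol, becomes 11.3 kcal/mol with zero-point energy: the correction amounts to -0.5 kcal/mol. Four in five of 73 counted steps of the class show a correction from -0.6 kcal/mol to -0.3 kcal/mol, median -0.5 kcal/mol; this step's correction lies inside that range. To estimate a further step of this class, take 0.5 kcal/mol off its electronic barrier and expect to be within 0.2 kcal/mol, as for at least four in five counted steps. Checked on this step itself: 11.3 kcal/mol from the rule, 11.3 kcal/mol from the calculation, a distance of 0.0 kcal/mol, inside the margin.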